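`CC(C)O[C:2](=[O:9])[CH:6]=[C:5]=[O:8].FC(F)(F)[CH:4]=[O:10]>>CC(C)O[C:2]1=[CH:6][C:5](=[O:8])[O:10][C@@H:4](C(F)(F)F)[O:9]1`

`CC(C)O[C:2](=[O:9])[CH:6]=[C:5]=[O:8].CC(C)[CH:4]=[O:10]>>CC(C)O[C:2]1=[CH:6][C:5](=[O:8])[O:10][C@H:4](C(C)C)[O:9]1`

Read from left to right, both reactions drawn here are of one class: each is a [4+2] cycloaddition of an alpha-oxoketene with a carbonyl compound to a 1,3-dioxin-4-one.

Both the trifluoromethyl member and the isopropyl member start from one and the same ketene partner. It is an isopropyl ester: its carbonyl carbon C2 bears O9 and is joined to C6, and C6 and C5 are the two ketene carbons, with O8 on C5. The second partner in each reaction is an aldehyde, with C4 as its carbonyl carbon and O10 as its carbonyl oxygen.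

Two new bonds form in each reaction: O9-C4 and C5-O10. As drawn, no bond breaks outright, and every atom of both partners ends up in the product. The double bonds shift: C4-O10 drops to a single bond, O9-C2 drops to a single bond, C6-C5 drops to a single bond, and C2-C6 rises to a double bond.

The one group that is changed stands directly on C4, a reacting atom that takes part in the new bond to O9. The trifluoromethyl member has a trifluoromethyl group there, and the isopropyl member has an isopropyl group.

Each product holds a six-membered ring. Its path runs from C2 through C6, C5, O10, C4 and O9 and back to C2. The isopropoxy group stays on C2, O8 stays on C5 as a carbonyl oxygen, and C4 ends up bearing hydrogen, the changed group and two ring oxygens.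

The two barriers have one kind of zero: the separated molecules; the barriers are told in electronic energy, in the gas phase; which barrier is the lower is said only for gaps over 1.0 kcal/mol; the energies at both levels rest on the geometries optimised at B3LYP-D3(BJ)/def2-SVP.

At M06-2X/def2-TZVP the calculation gives 5.4 kcal/mol for the trifluoromethyl member and 4.7 kcal/mol for the isopropyl member: 0.7 kcal/mol apart, and so too close to call.

For the trifluoromethyl member the barrier at ωB97M-V/def2-TZVP is 4.2 kcal/mol, for the isopropyl member it is 3.1 kcal/mol; between the two lies a gap of 1.1 kcal/mol, the isopropyl member being the lower.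

The barriers move by -1.2 kcal/mol for the trifluoromethyl member and by -1.6 kcal/mol for the isopropyl member between M06-2X/def2-TZVP and ωB97M-V/def2-TZVP; with its sign, as the isopropyl member's barrier less the trifluoromethyl member's, the gap reads -0.7 kcal/mol and then -1.1 kcal/mol: a move of 0.4 kcal/mol.

For the 628 pairs counted in this class, which 377 reactions make up, the median size of a barrier's move is 1.3 kcal/mol, that of a gap's move 0.3 kcal/mol; 0.6 kcal/mol or less holds for eight of ten gaps; where the gap is called at M06-2X/def2-TZVP, in 302 pairs, the order holds at ωB97M-V/def2-TZVP in 245, turns in none and is too close to call in 57; this pair is among those counted.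

For a further pair of this class, the gap at ωB97M-V/def2-TZVP is usually found within 0.6 kcal/mol of the gap at M06-2X/def2-TZVP; against a gap's 0.3 kcal/mol, a barrier's own median move is 1.3 kcal/mol: twice as much or more; none of these numbers says how accurate either level is.

Here the gap moves by 0.4 kcal/mol and so lies within the 0.6 kcal/mol that eight of ten keep; at M06-2X/def2-TZVP the two are too close to call; at ωB97M-V/def2-TZVP the isopropyl member has the lower barrier.

How often such an estimate holds was counted on some computed cases of the class; for further cases it may hold less often.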